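I start with what sits on the reacting atoms. The step as drawn: `O=C1CC[N+:4](=[CH2:3])[N-:8]1.CO[CH:9]=[CH2:7]>>CO[C@@H:9]1[CH2:3][N:4]2CCC(=O)[N:8]2[CH2:7]1`. On the left, C3 is a methylene end, double-bonded to the positively charged N4. N4 is bonded to N8, which carries the negative charge. N8 stands next to the carbonyl carbon of a five-membered ring. In the alkene, C9 bears the methoxy group and C7 is a methylene end. On the right, C3 is bonded to C9 and N8 is bonded to C7. So two bonds form: C3-C9 and N8-C7. C3-N4 drops to a single bond. C9-C7 drops to a single bond. The new ring holds C3, N4, N8, C7 and C9, five atoms in all, and it shares the N4-N8 edge with the old ring.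

As drawn, from left to right, this step is a 1,3-dipolar cycloaddition of an azomethine imine to an alkene.

The transition state in the calculation is exo. The saddle point and the minima on both sides were optimised at B3LYP-D3(BJ)/def2-SVP. Every other level I use here is a single point on those geometries.

I have three questions now. How high is the barrier at the geometry's own level? What does the reaction energy come to there? What do the two other levels give on these same structures?

What follows is electronic energy at B3LYP-D3(BJ)/def2-SVP in the gas phase, with each barrier counted from the separated molecules, wherever nothing else is named. The calculation arrives at a barrier of 12.2 kcal/mol at B3LYP-D3(BJ)/def2-SVP in the gas phase, in electronic energy, above the separated molecules. For the step as a whole I note a reaction energy of -37.3 kcal/mol at B3LYP-D3(BJ)/def2-SVP in the gas phase, in electronic energy, between the separate, relaxed molecules of the two sides.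

Now I keep the geometries and change the level. I take B3LYP/6-31G(d) next. This single point yields a barrier of 19.2 kcal/mol at B3LYP/6-31G(d)//B3LYP-D3(BJ)/def2-SVP in the gas phase, in electronic energy, above the separated molecules. For the step as a whole it has a reaction energy of -31.1 kcal/mol at B3LYP/6-31G(d)//B3LYP-D3(BJ)/def2-SVP in the gas phase, in electronic energy, between the separate, relaxed molecules of the two sides. I write down the shift at once. With B3LYP-D3(BJ)/def2-SVP as the reference, B3LYP/6-31G(d)//B3LYP-D3(BJ)/def2-SVP gives a barrier, counted from the separated molecules, that is 7.0 kcal/mol higher, in electronic energy in the gas phase.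

One level remains, PBE0-D3(BJ)/def2-TZVP. Here I find a barrier of 14.0 kcal/mol at PBE0-D3(BJ)/def2-TZVP//B3LYP-D3(BJ)/def2-SVP in the gas phase, in electronic energy, above the separated molecules. The two sides of the step stand apart by a reaction energy of -39.6 kcal/mol at PBE0-D3(BJ)/def2-TZVP//B3LYP-D3(BJ)/def2-SVP in the gas phase, in electronic energy, between the separate, relaxed molecules of the two sides. Again I note the shift. With B3LYP-D3(BJ)/def2-SVP as the reference, PBE0-D3(BJ)/def2-TZVP//B3LYP-D3(BJ)/def2-SVP gives a barrier, counted from the separated molecules, that is 1.8 kcal/mol higher, in electronic energy in the gas phase.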